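The bonds to make and break can be read off the drawing: `CO[C:6](=[CH2:2])[N-:5][N+:9]#[C:1]C1CCCC1>>CO[C:6]1=[N:5][N:9]=[C:1](C2CCCC2)[CH2:2]1`. The chain runs C2, C6, N5, N9, C1, and its two termini are the atoms that join. C1-C2 forms and closes the ring, and no atom pair loses its bond altogether. C6-C2 drops to a single bond, N5-C6 rises to a double bond, and C1-N9 drops from triple to a double bond. The reactant carries a negative formal charge on N5 and a positive one on N9; the product carries none. The methoxy group stays on C6 and the cyclopentyl group on C1. The product holds a five-membered ring with two neighbouring nitrogens.

What is this step called?

The step drawn here, read from left to right, is a 1,5-electrocyclisation of an N-vinyl nitrile imine.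

How high is the barrier to this closure, from which point is it counted, what do other levels make of it, and where does the step lead? An energy needs its convention stated. Here the level is ωB97M-V/def2-TZVP//B3LYP-D3(BJ)/def2-SVP in the gas phase, energies are told in electronic energy and a barrier is measured from the reactant at its lowest located minimum, save where something else is named. For the closing of C1-C2, the calculation gives a barrier that comes to 12.1 kcal/mol in electronic energy above the reactant at its lowest located minimum at ωB97M-V/def2-TZVP//B3LYP-D3(BJ)/def2-SVP in the gas phase.

From which point does that count start? The reactant is a single molecule, so no pair of partners and no complex enters it. The minimum at the reactant end of the path is a starting point of its own, and it carries a barrier that comes to 12.1 kcal/mol in electronic energy above the minimum at the reactant end of the path at ωB97M-V/def2-TZVP//B3LYP-D3(BJ)/def2-SVP in the gas phase.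

What does the same saddle point give at other levels, with the geometries kept? In the calculation, on the geometries optimised at B3LYP-D3(BJ)/def2-SVP, the saddle point's and those of the minima on both sides, the barrier in electronic energy above the reactant at its lowest located minimum in the gas phase comes to 14.7 kcal/mol at B3LYP-D3(BJ)/def2-SVP, 12.9 kcal/mol at B3LYP/6-31G(d), 14.7 kcal/mol at ωB97X-D/def2-SVP and 12.1 kcal/mol at ωB97M-V/def2-TZVP. Each of these can be held against the level that produced the geometries. Going from B3LYP-D3(BJ)/def2-SVP to B3LYP/6-31G(d)//B3LYP-D3(BJ)/def2-SVP, in electronic energy in the gas phase, lowers the barrier, counted from the reactant at its lowest located minimum, by 1.8 kcal/mol. Going from B3LYP-D3(BJ)/def2-SVP to ωB97X-D/def2-SVP//B3LYP-D3(BJ)/def2-SVP, in electronic energy in the gas phase, moves the barrier, counted from the reactant at its lowest located minimum, by 0.0 kcal/mol: the two values count as about the same.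

Where does the step lead, once the ring is closed?

The step has a reaction energy of -53.9 kcal/mol in electronic energy between the minima at the two ends of the path at ωB97M-V/def2-TZVP//B3LYP-D3(BJ)/def2-SVP in the gas phase. The same step shows a reaction energy of -43.1 kcal/mol in electronic energy between the minima at the two ends of the path at B3LYP-D3(BJ)/def2-SVP in the gas phase.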